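I start with the drawing: `CO[C@H:5]([CH:8]=[CH2:7])[CH2:3][C:2](Cl)=[CH2:4]>>CO/[CH:5]=[CH:8]/[CH2:7][CH2:4][C:2](Cl)=[CH2:3]`. A methoxy group sits on C5. C5 also carries the vinyl group made of C8 and C7. A chlorine sits on C2, and C2 is doubly bonded to C4. C3 is the methylene that links C5 to C2. Now I commit to the bonds. C5-C3 breaks. C7-C4 forms. C8-C5 rises to a double bond, and C7-C8 drops to a single bond. On the other side, C3-C2 rises to a double bond, and C2-C4 drops to a single bond. The reacting atoms C5, C8, C7, C4, C2 and C3 form a ring of six atoms at the transition state, and that ring is a chair. The step drawn here, read from left to right, is a Cope rearrangement.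

What should the substituents do? The forecaster reasoned that C5 would take on partly radical, allylic character at the transition state. It reasoned that an oxygen lone pair should stabilise this character and lower the barrier below that of the parent diene. The forecaster judged the chlorine on C2 to be roughly neutral. For the end of the step, the forecaster reasoned that moving a double bond from a terminal to an internal position should gain energy. It argued that conjugation of the oxygen lone pair with the new double bond should add to this gain. The step was expected to run downhill.

Now I need a number. Here the level is ωB97M-V/def2-TZVP//B3LYP-D3(BJ)/def2-SVP in the gas phase, energies are told in electronic energy and a barrier is measured from the reactant at its lowest located minimum, save where something else is named. How high is the climb? The calculation gives a barrier that comes to 37.0 kcal/mol above the reactant at its lowest located minimum, in electronic energy at ωB97M-V/def2-TZVP//B3LYP-D3(BJ)/def2-SVP in the gas phase. The blind forecast of 30.0 kcal/mol for the barrier in electronic energy above the reactant at its lowest located minimum at ωB97M-V/def2-TZVP//B3LYP-D3(BJ)/def2-SVP in the gas phase turned out 7.0 kcal/mol too low.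

That is the bare electronic energy, and I go through the other kinds in turn. Zero-point energy is the vibrational energy that a molecule keeps even in its lowest vibrational state. With this term I arrive at a barrier that comes to 36.4 kcal/mol above the reactant at its lowest located minimum, in electronic energy with zero-point energy at ωB97M-V/def2-TZVP//B3LYP-D3(BJ)/def2-SVP in the gas phase. Enthalpy comes next, with a barrier that comes to 35.7 kcal/mol above the reactant at its lowest located minimum, in enthalpy at ωB97M-V/def2-TZVP//B3LYP-D3(BJ)/def2-SVP in the gas phase. For free energy I write down a barrier that comes to 38.1 kcal/mol above the reactant at its lowest located minimum, in free energy (harmonic, 1 atm) at ωB97M-V/def2-TZVP//B3LYP-D3(BJ)/def2-SVP in the gas phase. Treating the low modes brings a barrier that comes to 37.4 kcal/mol above the reactant at its lowest located minimum, in free energy (low modes after Grimme, 1 atm) at ωB97M-V/def2-TZVP//B3LYP-D3(BJ)/def2-SVP in the gas phase. The other standard state gives a barrier that comes to 38.1 kcal/mol above the reactant at its lowest located minimum, in free energy (harmonic, 1 M) at ωB97M-V/def2-TZVP//B3LYP-D3(BJ)/def2-SVP in the gas phase. With both choices made I have a barrier that comes to 37.4 kcal/mol above the reactant at its lowest located minimum, in free energy (low modes after Grimme, 1 M) at ωB97M-V/def2-TZVP//B3LYP-D3(BJ)/def2-SVP in the gas phase.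

Next I keep the geometries and change the level. The barrier in electronic energy above the reactant at its lowest located minimum in the gas phase, always with the saddle point and the minima on both sides as optimised at B3LYP-D3(BJ)/def2-SVP, comes to 30.4 kcal/mol at B3LYP-D3(BJ)/def2-SVP, 31.4 kcal/mol at PBE0-D3(BJ)/def2-SVP, 36.3 kcal/mol at ωB97X-D/def2-SVP, 36.6 kcal/mol at ωB97X-D/def2-TZVP and 37.0 kcal/mol at ωB97M-V/def2-TZVP. I take the shifts one at a time. Going from B3LYP-D3(BJ)/def2-SVP to PBE0-D3(BJ)/def2-SVP//B3LYP-D3(BJ)/def2-SVP, in electronic energy in the gas phase, moves the barrier, counted from the reactant at its lowest located minimum, by 1.0 kcal/mol: the two values count as about the same. Next, going from B3LYP-D3(BJ)/def2-SVP to ωB97X-D/def2-SVP//B3LYP-D3(BJ)/def2-SVP, in electronic energy in the gas phase, raises the barrier, counted from the reactant at its lowest located minimum, by 5.9 kcal/mol. Then, going from B3LYP-D3(BJ)/def2-SVP to ωB97X-D/def2-TZVP//B3LYP-D3(BJ)/def2-SVP, in electronic energy in the gas phase, raises the barrier, counted from the reactant at its lowest located minimum, by 6.2 kcal/mol.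

Where does the step lead? The path ends on a reaction energy that comes to -7.2 kcal/mol between the minima at the two ends of the path, in electronic energy at ωB97M-V/def2-TZVP//B3LYP-D3(BJ)/def2-SVP in the gas phase. The geometry's own level has a reaction energy that comes to -8.7 kcal/mol between the minima at the two ends of the path, in electronic energy at B3LYP-D3(BJ)/def2-SVP in the gas phase. I finish with a reaction energy that comes to -3.5 kcal/mol between the reactant and the product, each at its lowest located minimum, in electronic energy at ωB97M-V/def2-TZVP//B3LYP-D3(BJ)/def2-SVP in the gas phase. The blind forecast of -6.0 kcal/mol for the reaction energy in electronic energy between the reactant and the product, each at its lowest located minimum at ωB97M-V/def2-TZVP//B3LYP-D3(BJ)/def2-SVP in the gas phase turned out 2.5 kcal/mol too low.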